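How far does the barrier of `CC[C:7]#[N+:4][O-:6].COC[C:3]#[N:9]>>CC[c:7]1[n:4][o:6][c:3](COC)[n:9]1` differ from one level of theory to another?

Start with the bonds. Two bonds have to be made, C7-N9 and O6-C3, and no bond has to break outright. On the left, C7 carries the ethyl group and is triple-bonded to N4, which bears a positive formal charge and is bonded to O6, the negatively charged oxygen. In the second molecule, C3 carries the methoxymethyl group and is triple-bonded to N9. So each end of the chain C7, N4, O6 has a partner atom: C7 pairs with N9, and O6 pairs with C3. On the right, the ring runs C7, N4, O6, C3, N9 and back to C7, five atoms in all, with the ethyl group on C7 and the methoxymethyl group on C3. C7-N4 and N9-C3, drawn as triple bonds on the left, are ring bonds on the right. The step drawn here, read from left to right, is a 1,3-dipolar cycloaddition of a nitrile oxide to a cyano group.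

Between the two sides lies a saddle point, where the reacting atoms form a ring of five atoms. That saddle point and the minima on both sides were optimised at B3LYP-D3(BJ)/def2-SVP in the gas phase. Each other level is a single point on those same structures: the atoms stay where that optimisation put them, and only the energy is evaluated anew. Two questions are open. How high is the barrier at the geometry's own level? And how far from that number does each other level stand?

One convention for all that comes: unless the sentence names something else, read every energy as electronic energy at B3LYP-D3(BJ)/def2-SVP in the gas phase and every barrier as measured from the separated molecules.

Take the shifts before the barriers themselves, one level at a time. With B3LYP-D3(BJ)/def2-SVP as the reference, B3LYP/6-31G(d)//B3LYP-D3(BJ)/def2-SVP gives a barrier, counted from the separated molecules, that is 3.3 kcal/mol higher, in electronic energy in the gas phase. Staying on the same basis set, turn to another functional. With B3LYP-D3(BJ)/def2-SVP as the reference, M06-2X/6-31G(d)//B3LYP-D3(BJ)/def2-SVP gives a barrier, counted from the separated molecules, that is 3.0 kcal/mol higher, in electronic energy in the gas phase. The third single point returns to the basis set of the geometry's own level, with another functional. From B3LYP-D3(BJ)/def2-SVP to PBE0-D3(BJ)/def2-SVP//B3LYP-D3(BJ)/def2-SVP the barrier, counted from the separated molecules, moves by 0.0 kcal/mol: the two values count as about the same; both barriers are in electronic energy in the gas phase.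

Now the heights themselves, in the same order of levels. Level after level on the same structures (the saddle point and the minima on both sides, from B3LYP-D3(BJ)/def2-SVP), the barrier in electronic energy above the separated molecules in the gas phase reads 8.0 kcal/mol at B3LYP-D3(BJ)/def2-SVP, 11.3 kcal/mol at B3LYP/6-31G(d), 11.0 kcal/mol at M06-2X/6-31G(d) and 8.0 kcal/mol at PBE0-D3(BJ)/def2-SVP.

And what do the same four levels say of the whole step, from the separated molecules to the product ring? The step comes out with a -56.1 kcal/mol reaction energy at B3LYP-D3(BJ)/def2-SVP in the gas phase, in electronic energy, between the separate, relaxed molecules of the two sides. Beside it stands a -53.4 kcal/mol reaction energy at B3LYP/6-31G(d)//B3LYP-D3(BJ)/def2-SVP in the gas phase, in electronic energy, between the separate, relaxed molecules of the two sides. The third entry is a -62.2 kcal/mol reaction energy at M06-2X/6-31G(d)//B3LYP-D3(BJ)/def2-SVP in the gas phase, in electronic energy, between the separate, relaxed molecules of the two sides. The fourth entry is a -63.8 kcal/mol reaction energy at PBE0-D3(BJ)/def2-SVP//B3LYP-D3(BJ)/def2-SVP in the gas phase, in electronic energy, between the separate, relaxed molecules of the two sides. Outside that comparison, ωB97M-V/def2-TZVP, which benchmarks usually find more accurate, gives this step a reaction energy of -59.6 kcal/mol on the same geometries.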